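How high is the barrier of this step, and how much does that number differ from one level of theory to another?

Let us start with the ring of atoms in which the bonds change, and for that we need the reaction as drawn: `CO[c:2]1[cH:1][cH:9]o[cH:5]1.Fc1cc(F)cc([CH:4]=[O:6])c1>>CO[C:2]1=[CH:1][C@@H:9]2O[C@H:5]1[O:6][C@@H:4]2c1cc(F)cc(F)c1`. At the saddle point the reacting atoms C9, C1, C2, C5, O6 and C4 form a ring of six atoms, and the shape of this transition state is endo. As drawn, from left to right, this step is a hetero-Diels-Alder reaction of a diene with a heterodienophile.

Now read the structures. C9 and C5 are the two ends of the diene, joined through the ring oxygen, and C4 and O6 are the carbon and oxygen of the aldehyde group. The methoxy group stands on C2, and the difluorophenyl ring stands on C4. C9-C4 and C5-O6 are the two bonds that form. C1-C2 gains double-bond character, while C9-C1, C2-C5 and C4-O6 each drop to a single bond.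

The saddle point and the minima on both sides were optimised at B3LYP-D3(BJ)/def2-SVP in the gas phase, and every other level here is a single point on those geometries. That leaves three questions. How high is the saddle point at the geometry's own level? What does each other level give on the same structures? And how far does each of those numbers lie from the first one?

For what comes now, unless the sentence names something else, read every energy as electronic energy at B3LYP-D3(BJ)/def2-SVP in the gas phase and every barrier as measured from the separated molecules. The calculation finds a barrier of 22.0 kcal/mol above the separated molecules, in electronic energy at B3LYP-D3(BJ)/def2-SVP in the gas phase. The first single point carries a barrier of 30.1 kcal/mol above the separated molecules, in electronic energy at B3LYP/def2-SVP//B3LYP-D3(BJ)/def2-SVP in the gas phase. A change of basis set within the same functional brings a barrier of 25.1 kcal/mol above the separated molecules, in electronic energy at B3LYP-D3(BJ)/def2-TZVP//B3LYP-D3(BJ)/def2-SVP in the gas phase. A further functional enters with a barrier of 22.7 kcal/mol above the separated molecules, in electronic energy at ωB97X-D/def2-SVP//B3LYP-D3(BJ)/def2-SVP in the gas phase. Its second basis set comes with a barrier of 23.7 kcal/mol above the separated molecules, in electronic energy at ωB97X-D/6-311+G(d,p)//B3LYP-D3(BJ)/def2-SVP in the gas phase. The last single point carries a barrier of 20.9 kcal/mol above the separated molecules, in electronic energy at M06-2X/6-31G(d)//B3LYP-D3(BJ)/def2-SVP in the gas phase.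

Now the reaction energies, with the levels in the same order. The geometry's own level has a reaction energy that comes to 1.8 kcal/mol between the separate, relaxed molecules of the two sides, in electronic energy at B3LYP-D3(BJ)/def2-SVP in the gas phase. The first single point has a reaction energy that comes to 10.5 kcal/mol between the separate, relaxed molecules of the two sides, in electronic energy at B3LYP/def2-SVP//B3LYP-D3(BJ)/def2-SVP in the gas phase. With the change of basis set we read a reaction energy that comes to 5.8 kcal/mol between the separate, relaxed molecules of the two sides, in electronic energy at B3LYP-D3(BJ)/def2-TZVP//B3LYP-D3(BJ)/def2-SVP in the gas phase. The next functional has a reaction energy that comes to -3.3 kcal/mol between the separate, relaxed molecules of the two sides, in electronic energy at ωB97X-D/def2-SVP//B3LYP-D3(BJ)/def2-SVP in the gas phase. On its second basis set we read a reaction energy that comes to -1.6 kcal/mol between the separate, relaxed molecules of the two sides, in electronic energy at ωB97X-D/6-311+G(d,p)//B3LYP-D3(BJ)/def2-SVP in the gas phase. The last single point has a reaction energy that comes to -6.0 kcal/mol between the separate, relaxed molecules of the two sides, in electronic energy at M06-2X/6-31G(d)//B3LYP-D3(BJ)/def2-SVP in the gas phase.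

Back to the saddle point, with each level set against the geometry's own. Take the first single point: going from B3LYP-D3(BJ)/def2-SVP to B3LYP/def2-SVP//B3LYP-D3(BJ)/def2-SVP, in electronic energy in the gas phase, raises the barrier, counted from the separated molecules, by 8.1 kcal/mol. For the change of basis set, going from B3LYP-D3(BJ)/def2-SVP to B3LYP-D3(BJ)/def2-TZVP//B3LYP-D3(BJ)/def2-SVP, in electronic energy in the gas phase, raises the barrier, counted from the separated molecules, by 3.1 kcal/mol. For the next functional, going from B3LYP-D3(BJ)/def2-SVP to ωB97X-D/def2-SVP//B3LYP-D3(BJ)/def2-SVP, in electronic energy in the gas phase, moves the barrier, counted from the separated molecules, by 0.7 kcal/mol: the two values count as about the same. On its second basis set, going from B3LYP-D3(BJ)/def2-SVP to ωB97X-D/6-311+G(d,p)//B3LYP-D3(BJ)/def2-SVP, in electronic energy in the gas phase, raises the barrier, counted from the separated molecules, by 1.7 kcal/mol. And for the last single point, going from B3LYP-D3(BJ)/def2-SVP to M06-2X/6-31G(d)//B3LYP-D3(BJ)/def2-SVP, in electronic energy in the gas phase, lowers the barrier, counted from the separated molecules, by 1.1 kcal/mol.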